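What bonds change in `CC(=O)[C:7]#[N+:3][O-:9].CS[CH:6]=[CH2:5]>>CS[C@H:6]1[O:9][N:3]=[C:7](C(C)=O)[CH2:5]1`, and how far does the computed barrier of this step depend on the kind of calculation? In `CC(=O)[C:7]#[N+:3][O-:9]` an acetyl group sits on C7, with its carbonyl carbon bonded directly to this reacting atom. C7 is joined to N3 by a triple bond; N3 carries a formal positive charge, and its other neighbour, O9, carries a formal negative charge. In `[CH2:5]=[CH:6]SC` a methylsulfanyl group sits on C6: a sulfur atom is bonded directly to C6 and carries a methyl group. C6 also bears one hydrogen, and C5, the other alkene carbon, is a methylene end with no substituent. The step drawn here, read from left to right, is a 1,3-dipolar cycloaddition of a nitrile oxide to an alkene. The nitrile oxide supplies the three atoms C7, N3 and O9, and the alkene supplies the two atoms C5 and C6. Two bonds form: C7-C5 joins the nitrile carbon to the methylene end, and O9-C6 joins the oxygen to the carbon that bears sulfur. C5-C6 drops to a single bond. C7-N3 is a triple bond in the reactant and a double bond in the product. At the saddle point the reacting atoms form a ring of five atoms. The product `CS[C@H:6]1[O:9][N:3]=[C:7](C(C)=O)[CH2:5]1` carries no formal charges; new in it is a ring of five atoms, closed by C7-C5 and O9-C6, with the acetyl group on C7 and with oxygen, sulfur and one hydrogen on C6. Gas phase, electronic energies, barriers from the complex of the two partners; the geometries come from B3LYP-D3(BJ)/def2-SVP. The two molecules first bind to a complex that lies 8.6 kcal/mol below them at B3LYP-D3(BJ)/def2-SVP; from the separated molecules the saddle point stands at 1.2 kcal/mol: the barriers here count from the complex, where the climb starts. Keep basis-set superposition in mind: with a double-zeta basis, partners that sit close use each other's basis functions, so the complex and the saddle point both come out a few kcal/mol too low relative to the separated molecules. +3.0 kcal/mol: by so much this step's barrier moves from B3LYP-D3(BJ)/def2-SVP, 9.8 kcal/mol, to ωB97M-V/def2-TZVP, 12.8 kcal/mol. That move has a median of +2.7 kcal/mol in its class (1,474 steps computed alike) and runs from +1.7 kcal/mol to +3.5 kcal/mol in eight of ten: this step lies inside that span. In eight of ten or more of these steps the class's median, added to the barrier at B3LYP-D3(BJ)/def2-SVP, gave the barrier at ωB97M-V/def2-TZVP to within 1.0 kcal/mol: on a next step of the class computed alike allow for that much. For this step the sum is 12.5 kcal/mol and the barrier at ωB97M-V/def2-TZVP 12.8 kcal/mol: 0.3 kcal/mol apart, within the allowance; taken as it is, the barrier at B3LYP-D3(BJ)/def2-SVP misses that at ωB97M-V/def2-TZVP by 3.0 kcal/mol; this step is itself among the 1,474 steps counted.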